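`N#C/[CH:4]=[CH:2]/[CH:3]=[CH2:6].O=[N+]([O-])[CH:9]=[CH2:5]>>N#C[C@@H:4]1[CH:2]=[CH:3][CH2:6][C@@H:9]([N+](=O)[O-])[CH2:5]1`

`N#C/[CH:4]=[CH:2]/[CH:3]=[CH2:6].COC(=O)[CH:9]=[CH2:5]>>COC(=O)[C@@H:9]1[CH2:6][CH:3]=[CH:2][C@@H:4](C#N)[CH2:5]1`

The two reactions drawn here belong to one class: read from left to right, each is a Diels-Alder reaction.

Both reactions start from one diene, `[CH2:6]=[CH:3]/[CH:2]=[CH:4]/C#N`: a chain of four carbons, C6, C3, C2 and C4, with a methylene end at C6 and a cyano group on C4. Its partner in each case is a substituted ethene with the double bond C9-C5, in which C5 is a methylene end and C9 carries the substituent. The bond changes are common to both reactions as drawn. C6-C9 forms and C4-C5 forms, and no bond breaks. C6-C3, C2-C4 and C9-C5 each drop to a single bond, and C3-C2 rises to a double bond. The one group that is changed is the substituent on C9: the nitro member has a nitro group there, in nitroethene, `[CH2:5]=[CH:9][N+](=O)[O-]`, and the methoxycarbonyl member has a methoxycarbonyl group, in methyl acrylate, `[CH2:5]=[CH:9]C(=O)OC`. This group sits directly on a reacting atom, at one end of a new bond. The products are six-membered carbocycles, `N#C[C@@H:4]1[CH:2]=[CH:3][CH2:6][C@@H:9]([N+](=O)[O-])[CH2:5]1` for the nitro member and `COC(=O)[C@@H:9]1[CH2:6][CH:3]=[CH:2][C@@H:4](C#N)[CH2:5]1` for the methoxycarbonyl member. In each ring the double bond is C3-C2, the cyano group stands on C4, the changed group stands on C9, and C5 lies between those two carbons.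

A barrier means, for both members, the height above the separated molecules; which barrier is the lower is said only for gaps over 1.0 kcal/mol; every barrier below is an electronic energy at B3LYP-D3(BJ)/def2-SVP; one set of geometries, from the gas phase, serves both media. In the gas phase the calculation gives 11.0 kcal/mol for the nitro member and 11.9 kcal/mol for the methoxycarbonyl member, a gap of 0.9 kcal/mol: too close to call. In a conductor-like polarizable continuum model of acetonitrile one finds a barrier of 11.9 kcal/mol for the nitro member and of 13.0 kcal/mol for the methoxycarbonyl member: the two lie 1.1 kcal/mol apart, and the nitro member has the lower barrier. Between the gas phase and the conductor-like model of acetonitrile the two barriers move by +0.9 kcal/mol (the nitro member) and +1.1 kcal/mol (the methoxycarbonyl member); with its sign, as the methoxycarbonyl member's barrier less the nitro member's, the gap reads +0.9 kcal/mol and then +1.1 kcal/mol: a move of 0.2 kcal/mol. For the 3,459 pairs counted in this class, which 3,704 reactions make up, a barrier's move has a median size of 0.8 kcal/mol, a gap's move one of 0.4 kcal/mol, and eight of ten gaps move by no more than 1.0 kcal/mol; of the 2,014 pairs whose gap is called in the gas phase, the order is kept in the conductor-like model of acetonitrile by 1,714, turned round by 3 and too close to call for 297; this pair is among those counted. If a further pair of this class is in question, the gap in the gas phase stands for the gap in the conductor-like model of acetonitrile, give or take 1.0 kcal/mol in eight cases of ten; against a gap's 0.4 kcal/mol, a barrier's own median move is 0.8 kcal/mol: twice as much or more; the 1.0 kcal/mol comes from the spread of the gaps' moves and holds nothing of the error of the continuum model. This pair's gap moves by 0.2 kcal/mol, within the 1.0 kcal/mol that eight of ten keep; and an order that cannot be called in the gas phase is called in the conductor-like model of acetonitrile: the lower barrier is the nitro member's.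

How often such an estimate holds was counted on some computed cases of the class; for further cases it may hold less often.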